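`[H]/N=[C:7](\C)[N:3](C)[CH:8]=[CH2:2].[H][H]`

I start with the drawing. C7 carries a methyl group, a doubly bonded nitrogen that bears a hydrogen, and the single bond to N3. N3 carries a methyl group and a vinyl group. C8 is the inner carbon of that vinyl group, and C2 is its end. The other partner is plain dihydrogen, Ha joined to Hb. I write the step out: `[H]/N=[C:7](\C)[N:3](C)[CH:8]=[CH2:2].[H][H]>>[H]/N=[CH:7]\C.C/[N:3]=[CH:8]/[CH3:2]`.

Now I read off the changes. C7-Hb forms. C2-Ha forms. Ha-Hb breaks. N3-C7 breaks. C2-C8 drops to a single bond. C8-N3 rises to a double bond. The reacting atoms Hb, Ha, C2, C8, N3 and C7 form a ring of six atoms at the transition state. That much I can commit to from the structures.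

What would a blind forecaster make of this? The forecaster reasoned that Ha-Hb was strong and had to stretch before either new bond gained from it. The forecaster thought that dihydrogen was a poor donor and a poor acceptor at once. It reasoned that the barrier would lie above what simple cyclic hydrogen shifts cost. The forecaster reasoned that the heavy bond reorganization would keep the transition state central. The forecaster expected Ha-Hb to be stretched while Ha was still loosely attached to C2. It concluded that Ha-Hb would change before C2-Ha. The forecaster expected C7-Hb and N3-C7 to lag behind the transfer of Ha. It concluded that the path would run in two stages: hydrogen activation, then fragmentation.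

Now I walk the path myself. What follows is electronic energy at B3LYP-D3(BJ)/def2-SVP in the gas phase wherever nothing else is named, with each barrier counted from the complex of the two partners. The bond orders are of Wiberg's kind, in the IAO basis. I begin with Ha-Hb and N3-C7. 2% into the stretch of the path in which the bonds change, the electronic energy at B3LYP-D3(BJ)/def2-SVP in the gas phase stands at 22.1 kcal/mol above the complex of the two partners; C7-Hb is 2.08 Å long (bond order 0.04), C2-Ha is 1.99 Å long (0.04), Ha-Hb is 0.78 Å long (0.92), N3-C7 is 1.43 Å long (1.04).

Where does the transition state lie? The transition state lies at 33% of the stretch of the path in which the bonds change. The blind forecast that the transition state would be central holds: judged by how far the bond changes have come, the transition state is central.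

How high is the barrier? I find a barrier in electronic energy above the complex of the two partners at B3LYP-D3(BJ)/def2-SVP in the gas phase that comes to 52.7 kcal/mol. Beside it stands a barrier in electronic energy above the complex of the two partners at ωB97M-V/def2-TZVP//B3LYP-D3(BJ)/def2-SVP in the gas phase that comes to 58.1 kcal/mol. The blind forecast of 48.0 kcal/mol for the barrier in electronic energy above the complex of the two partners at B3LYP-D3(BJ)/def2-SVP in the gas phase was 4.7 kcal/mol too low.

Do the bonds change together or one after the other? Along the path Ha-Hb and C7-Hb change together, and along the path N3-C7 lags behind Ha-Hb. Now Ha-Hb and C2-Ha: the blind forecast that Ha-Hb would change before C2-Ha along the path stays open: the calculation does not settle it. The shape of the path comes next: the forecast that the path would run in two stages does not hold: the path runs in one stage.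

I go back to N3-C7 and C7-Hb. 97% into the stretch of the path in which the bonds change, the electronic energy at B3LYP-D3(BJ)/def2-SVP in the gas phase stands at 12.9 kcal/mol above the complex of the two partners; C7-Hb is 1.10 Å long (bond order 0.92), C2-Ha is 1.10 Å long (0.94), Ha-Hb is 1.94 Å long (0.01), N3-C7 is 2.02 Å long (0.23). At 97% of that stretch the path is not yet at its end: the energy there lies 23.1 kcal/mol above the minimum at the product end of the path. The step has a -10.2 kcal/mol reaction energy in electronic energy between the minima at the two ends of the path at B3LYP-D3(BJ)/def2-SVP in the gas phase.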